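I start with what is drawn. The step as written is `CC(=O)OCc1cc[n:9][c:7]([N:4]=[N+:6]=[N-:5])c1>>CC(=O)OCc1cc[n:9]2[c:7](c1)[n:4][n:6][n:5]2`. The azide group sits on C7 through N4, and C7 is bonded to the ring nitrogen N9. The chain from C7 runs through N4 and N6 to the terminal nitrogen N5, so N5 and N9 are the two ends that can meet. The drawn ring is six-membered. On the ring carbon across from N9 stands a methylene carrying the ester group, and no bond of that ester group changes as drawn.

Now the right-hand side. There N5 is bonded to N9, so N9-N5 is the new bond. A five-membered ring closes through N9, C7, N4, N6 and N5, and it shares an edge with the six-membered ring.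

As drawn, from left to right, this step is an azide-tetrazole ring closure.

I fix the setting next. The saddle point and the minima on both sides were optimised at B3LYP-D3(BJ)/def2-SVP. Every other level here is a single point on those geometries. Two questions are open. How high is the barrier at each level? What is the reaction energy at each level? I take them level by level.

What follows is electronic energy at B3LYP-D3(BJ)/def2-SVP in the gas phase wherever nothing else is named, with each barrier counted from the reactant at its lowest located minimum. The calculation finds a barrier in electronic energy above the reactant at its lowest located minimum at B3LYP-D3(BJ)/def2-SVP in the gas phase that comes to 20.6 kcal/mol. For the two sides I note a 0.7 kcal/mol reaction energy in electronic energy between the separate, relaxed molecules of the two sides at B3LYP-D3(BJ)/def2-SVP in the gas phase.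

I begin with the basis set. B3LYP-D3(BJ)/def2-TZVP keeps the functional and changes the basis set. That single point yields a barrier in electronic energy above the reactant at its lowest located minimum at B3LYP-D3(BJ)/def2-TZVP//B3LYP-D3(BJ)/def2-SVP in the gas phase that comes to 20.5 kcal/mol. In electronic energy in the gas phase, the change from B3LYP-D3(BJ)/def2-SVP to B3LYP-D3(BJ)/def2-TZVP//B3LYP-D3(BJ)/def2-SVP moves the barrier, counted from the reactant at its lowest located minimum, by 0.1 kcal/mol, which counts as about the same. The two sides give a 0.9 kcal/mol reaction energy in electronic energy between the separate, relaxed molecules of the two sides at B3LYP-D3(BJ)/def2-TZVP//B3LYP-D3(BJ)/def2-SVP in the gas phase.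

Now the functional. ωB97X-D/def2-SVP keeps the basis set of the geometry's level and changes the functional. This single point brings a barrier in electronic energy above the reactant at its lowest located minimum at ωB97X-D/def2-SVP//B3LYP-D3(BJ)/def2-SVP in the gas phase that comes to 21.7 kcal/mol. For the two sides I write down a -3.3 kcal/mol reaction energy in electronic energy between the separate, relaxed molecules of the two sides at ωB97X-D/def2-SVP//B3LYP-D3(BJ)/def2-SVP in the gas phase.

One level remains. The last single point delivers a barrier in electronic energy above the reactant at its lowest located minimum at M06-2X/6-311+G(d,p)//B3LYP-D3(BJ)/def2-SVP in the gas phase that comes to 22.4 kcal/mol. The two sides come out with a -2.9 kcal/mol reaction energy in electronic energy between the separate, relaxed molecules of the two sides at M06-2X/6-311+G(d,p)//B3LYP-D3(BJ)/def2-SVP in the gas phase. In electronic energy in the gas phase, the change from B3LYP-D3(BJ)/def2-SVP to M06-2X/6-311+G(d,p)//B3LYP-D3(BJ)/def2-SVP raises the barrier, counted from the reactant at its lowest located minimum, by 1.8 kcal/mol.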